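`F[C@@H:2]1[CH:5]=[CH:6][S:4]1`

Which bonds change when this fluorine-bearing sulfur ring opens?

C2 carries the fluorine and one hydrogen, and its ring neighbours are S4 and C5, as the drawing shows: `F[C@@H:2]1[CH:5]=[CH:6][S:4]1>>F/[CH:2]=[CH:5]/[CH:6]=[S:4]`. The step drawn here, read from left to right, is a four-electron ring opening of a 2H-thiete. The reactant is a four-membered ring that runs C2, C5, C6, S4 and back to C2, with a double bond between C5 and C6, each of which bears one hydrogen. C2 is drawn with a defined configuration. The product is an open chain of the same four ring atoms, with S4 at its end as a thioaldehyde sulfur on C6. S4-C2 breaks. S4-C6 rises to a double bond. C5-C2 rises to a double bond, drawn with fluorine and C6 on opposite sides of it. C6-C5 drops to a single bond.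

Every barrier here is an electronic energy at B3LYP-D3(BJ)/def2-SVP; the geometries are those optimised in the gas phase, and a solvent model enters by single-point energies on them; a barrier is counted from the reactant at its lowest located minimum. From the gas phase to a conductor-like polarizable continuum model of toluene this step's barrier goes from 14.3 kcal/mol to 14.2 kcal/mol; that makes a shift of -0.1 kcal/mol. With 106 steps of this class counted, the barrier shifts by a median of -0.6 kcal/mol, in eight of ten steps by -1.1 kcal/mol to -0.1 kcal/mol; this step, itself counted, lies at the upper edge of that span. Where a further step of this class comes in, the barrier in the conductor-like model of toluene is estimated as the one in the gas phase less 0.6 kcal/mol, the margin being 0.5 kcal/mol (so far does the span reach from its median); the margin tells how well the one medium's barrier can stand in for the other's, nothing on the continuum model's accuracy; with 0.5 kcal/mol of margin on 0.6 kcal/mol, eight cases of ten share the sign of the shift, while its size runs from -1.1 kcal/mol to -0.1 kcal/mol: which way is settled, how far is not. For the step at hand, 14.3 kcal/mol less 0.6 kcal/mol gives 13.7 kcal/mol, while the conductor-like model of toluene gives 14.2 kcal/mol; the two lie 0.5 kcal/mol apart, inside the margin; had nothing been taken off, only 0.1 kcal/mol would lie between the two: this step is served better without the rule.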